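`[CH:2]#[N+:9][CH2-:6].c1ccc(CC[C:1]#[CH:4])cc1>>c1ccc(CC[C:1]2=[CH:4][CH2:6][N:9]=[CH:2]2)cc1`

`[CH:2]#[N+:9][CH2-:6].FC(F)(F)OC[C:1]#[CH:4]>>FC(F)(F)OC[C:1]1=[CH:4][CH2:6][N:9]=[CH:2]1`

One class holds both reactions shown: taken from left to right as drawn, either one is a 1,3-dipolar cycloaddition of a nitrile ylide to an alkyne.

One group is all that differs between the two: the benzyl member has a benzyl group where the trifluoromethoxy member has a trifluoromethoxy group. On the left-hand side of each reaction stand two separate molecules, the nitrile ylide, identical for both members, and a terminal alkyne with its chain on C1. On the right-hand side stands one molecule with a five-membered ring. Going round that ring gives C1, C4, C6, N9, C2 and back to C1. For both members the right-hand side has two bonds that the left-hand side lacks: C2-C1 and C6-C4. As drawn, the left-hand side loses no bond outright. C1-C4 is triple on the left and double on the right, and the carbon-nitrogen triple bond of the ylide is a double bond in the ring. The formal charges on N9 and C6 are gone. C1 carries a methylene carbon, and the changed group is bonded to that methylene, one atom away from C1, on both sides of each reaction.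

Only the medium changes; the reaction energies stay electronic and at B3LYP-D3(BJ)/def2-SVP; lower means more negative or less positive, and a lower member is named only where the two differ by more than 1.0 kcal/mol; the structures of reactants and products were optimised once, in the gas phase, and both media use them; a reaction energy is, for both members, the difference between the separate, relaxed molecules of the two sides, left-hand side subtracted from right-hand side.

The reaction energies in the gas phase are -92.8 kcal/mol (the benzyl member) and -95.1 kcal/mol (the trifluoromethoxy member): the trifluoromethoxy member is lower in reaction energy by 2.3 kcal/mol.

In a conductor-like polarizable continuum model of acetonitrile the reaction energy of the benzyl member is -91.2 kcal/mol and that of the trifluoromethoxy member -94.0 kcal/mol; the two differ by 2.8 kcal/mol, with the trifluoromethoxy member the lower.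

On paper, the trifluoromethoxy member's reaction forwards and the benzyl member's backwards add up to an exchange, whose energy is the trifluoromethoxy member's reaction energy less the benzyl member's.

From the gas phase to the conductor-like model of acetonitrile, +1.6 kcal/mol is the shift of the benzyl member's reaction energy and +1.1 kcal/mol that of the trifluoromethoxy member's; the difference was -2.3 kcal/mol and becomes -2.8 kcal/mol: a change of 0.5 kcal/mol.

For 175 pairs from 187 reactions of the class, a pair's difference changes by a median of 0.3 kcal/mol, against 1.0 kcal/mol for a reaction energy alone, both as sizes; in eight pairs out of ten the change is 0.6 kcal/mol or less; for the 99 pairs that can be ranked in the gas phase, the ranking in the conductor-like model of acetonitrile is the same in 87, reversed in none and too close to call in 12; this pair is part of that count.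

If a further pair from the class is to be judged, the difference in the gas phase serves as the estimate in the conductor-like model of acetonitrile, to within 0.6 kcal/mol eight times out of ten; of the 99 ranked pairs the ranking survives in 87; one reaction energy alone shifts by 1.0 kcal/mol in the median, at least double the 0.3 kcal/mol of a difference; whether the continuum model is right in itself, these counts do not say.

Carried over unchanged, this pair's difference would be off by 0.5 kcal/mol, within the 0.6 kcal/mol allowed; in the gas phase as in the conductor-like model of acetonitrile, the lower reaction energy belongs to the trifluoromethoxy member.

How often such an estimate holds was counted on some computed cases of the class; for further cases it may hold less often.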